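Notes to self, starting from the drawn structures. The diene partner is `CO[c:6]1[cH:9][cH:7][cH:8]o1`, a five-membered ring with one oxygen. C6 carries a methoxy group and is bonded to the ring oxygen; C8, on the other side of that oxygen, carries only hydrogen. C9 and C7 are the two remaining ring carbons, each with one hydrogen. The alkene partner is `CO/[CH:5]=[CH:4]/C#N`: C5 bears a methoxy group, C4 bears the cyano group, and the two substituents stand trans across C5-C4.

With labels the whole step is `CO[c:6]1o[cH:8][cH:7][cH:9]1.CO/[CH:5]=[CH:4]/C#N>>CO[C@:6]12O[C@H:8]([CH:7]=[CH:9]1)[C@@H:4](C#N)[C@@H:5]2OC`. C6-C5 forms and C8-C4 forms, so the two methoxy-bearing carbons end up joined, and the cyano-bearing carbon is attached to the unsubstituted end of the diene. C6-C9 drops to a single bond, C7-C8 drops to a single bond, and C5-C4 drops to a single bond. C9-C7 rises to a double bond. The product `CO[C@H:5]1[C@H:4](C#N)[C@H:8]2[CH:7]=[CH:9][C@:6]1(OC)O2` is a bicycle with the old ring oxygen as the bridge between C6 and C8. At the saddle point the reacting atoms form a ring of six atoms, and the approach is exo.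

The saddle point and the minima on both sides were optimised at B3LYP-D3(BJ)/def2-SVP in the gas phase. Every other level below is a single point on those structures.

What is open: how high is the barrier at the geometry's own level? What do the other three levels give for it? Which way, and by how much, does each of them differ from the geometry's own level? And what is the reaction energy at each level?

Convention before any energy: what follows is electronic energy at B3LYP-D3(BJ)/def2-SVP in the gas phase wherever nothing else is named, with each barrier counted from the separated molecules.

For the barrier, keeping the structures of the saddle point and of the minima on both sides as B3LYP-D3(BJ)/def2-SVP gave them, the barrier in electronic energy above the separated molecules in the gas phase is 22.0 kcal/mol at B3LYP-D3(BJ)/def2-SVP, 23.1 kcal/mol at M06-2X/6-311+G(d,p), 21.7 kcal/mol at M06-2X/6-31G(d) and 24.9 kcal/mol at ωB97M-V/def2-TZVP.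

Reaction energies next, in the same order of levels. The geometry's own level yields a reaction energy in electronic energy between the separate, relaxed molecules of the two sides at B3LYP-D3(BJ)/def2-SVP in the gas phase that comes to -5.1 kcal/mol. The second level in the row has a reaction energy in electronic energy between the separate, relaxed molecules of the two sides at M06-2X/6-311+G(d,p)//B3LYP-D3(BJ)/def2-SVP in the gas phase that comes to -10.1 kcal/mol. Then comes a reaction energy in electronic energy between the separate, relaxed molecules of the two sides at M06-2X/6-31G(d)//B3LYP-D3(BJ)/def2-SVP in the gas phase that comes to -12.1 kcal/mol. The fourth entry is a reaction energy in electronic energy between the separate, relaxed molecules of the two sides at ωB97M-V/def2-TZVP//B3LYP-D3(BJ)/def2-SVP in the gas phase that comes to -11.3 kcal/mol.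

Now the shifts of the barrier, each against the level of the geometry. Set against B3LYP-D3(BJ)/def2-SVP, M06-2X/6-311+G(d,p)//B3LYP-D3(BJ)/def2-SVP raises the barrier, counted from the separated molecules, by 1.1 kcal/mol, both in electronic energy in the gas phase. Set against B3LYP-D3(BJ)/def2-SVP, M06-2X/6-31G(d)//B3LYP-D3(BJ)/def2-SVP moves the barrier, counted from the separated molecules, by 0.3 kcal/mol, which counts as about the same, both in electronic energy in the gas phase. Set against B3LYP-D3(BJ)/def2-SVP, ωB97M-V/def2-TZVP//B3LYP-D3(BJ)/def2-SVP raises the barrier, counted from the separated molecules, by 2.9 kcal/mol, both in electronic energy in the gas phase.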